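What has to happen to the bonds of `N[C:8](=O)[CH2:9][CH2:7][CH2:4][OH:6]` for it to fall into three fragments? C8-H6 forms. O6-H6 breaks, C7-C4 breaks and C8-C9 breaks. C4-O6 rises to a double bond, and C9-C7 rises to a double bond as well. The whole change reads `N[C:8](=O)[CH2:9][CH2:7][CH2:4][OH:6]>>[CH2:9]=[CH2:7].[O:6]=[CH2:4].N[CH:8]=O`. What remains is ethene `C=C`, formaldehyde `C=O` and formamide `NC=O`.

How are these changes linked? Follow the labels round: H6 sits on O6, O6 on C4, C4 on C7, C7 on C9, C9 on C8, and H6 ends up on C8. At the saddle point the reacting atoms form a ring of six atoms. One bond is made and three are given up in the same step, so a sceptic asks at once how high the price is. Before any figure can mean something, it has to be known what kind of figure it is. Here energies are given in electronic energy at B3LYP-D3(BJ)/def2-SVP in the gas phase, unless something else is named, and a barrier is counted from the minimum at the reactant end of the path.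

How high is the saddle point, then, where its geometry was found? The optimisation yields a 90.9 kcal/mol barrier in electronic energy above the minimum at the reactant end of the path at B3LYP-D3(BJ)/def2-SVP in the gas phase. And where do the three fragments lie? The end of the path comes with a reaction energy of 44.4 kcal/mol in electronic energy between the minima at the two ends of the path at B3LYP-D3(BJ)/def2-SVP in the gas phase.

A barrier is a barrier at some level. What do other levels say on the same set of optimised structures? Take away the correction term in the name and keep the rest: the single points give a 91.4 kcal/mol barrier in electronic energy above the minimum at the reactant end of the path at B3LYP/def2-SVP//B3LYP-D3(BJ)/def2-SVP in the gas phase. By how much does that differ? In the calculation, set against B3LYP-D3(BJ)/def2-SVP, B3LYP/def2-SVP//B3LYP-D3(BJ)/def2-SVP moves the barrier, counted from the minimum at the reactant end of the path, by 0.5 kcal/mol, which counts as about the same, both in electronic energy in the gas phase. The fragments then stand at a reaction energy of 42.6 kcal/mol in electronic energy between the minima at the two ends of the path at B3LYP/def2-SVP//B3LYP-D3(BJ)/def2-SVP in the gas phase.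

Next comes a level with another name in both of its parts. It returns a 97.8 kcal/mol barrier in electronic energy above the minimum at the reactant end of the path at M06-2X/def2-TZVP//B3LYP-D3(BJ)/def2-SVP in the gas phase, along with a reaction energy of 46.0 kcal/mol in electronic energy between the minima at the two ends of the path at M06-2X/def2-TZVP//B3LYP-D3(BJ)/def2-SVP in the gas phase. As for the difference, set against B3LYP-D3(BJ)/def2-SVP, M06-2X/def2-TZVP//B3LYP-D3(BJ)/def2-SVP raises the barrier, counted from the minimum at the reactant end of the path, by 6.9 kcal/mol, both in electronic energy in the gas phase.

One level is left to ask. Its single points come to a 98.4 kcal/mol barrier in electronic energy above the minimum at the reactant end of the path at ωB97M-V/def2-TZVP//B3LYP-D3(BJ)/def2-SVP in the gas phase, and the fragments are found at a reaction energy of 45.1 kcal/mol in electronic energy between the minima at the two ends of the path at ωB97M-V/def2-TZVP//B3LYP-D3(BJ)/def2-SVP in the gas phase. Here, set against B3LYP-D3(BJ)/def2-SVP, ωB97M-V/def2-TZVP//B3LYP-D3(BJ)/def2-SVP raises the barrier, counted from the minimum at the reactant end of the path, by 7.5 kcal/mol, both in electronic energy in the gas phase.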